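`C/[N:4]=[N+:8](\C)[N-:5]c1ccc(F)cc1.Cl[C:6]#[CH:7]>>C[N:4]1[N:8](C)[N:5](c2ccc(F)cc2)[CH:7]=[C:6]1Cl`

`C/[N:4]=[N+:8](\C)[N-:5]c1c(F)c(F)c(F)c(F)c1F.Cl[C:6]#[CH:7]>>C[N:4]1[N:8](C)[N:5](c2c(F)c(F)c(F)c(F)c2F)[CH:7]=[C:6]1Cl`

As drawn, from left to right, either reaction is a 1,3-dipolar cycloaddition of an azimine to an alkyne.

What stays the same in the 4-fluorophenyl member and the pentafluorophenyl member is the alkyne and the nitrogen chain it meets. The alkyne is chloroacetylene: C6 carries the chlorine, C7 carries the hydrogen, and a triple bond joins the two. The azimine is an open chain of three nitrogens, N4, N8 and N5, with N8 in the middle. N4 carries a methyl group and is drawn double-bonded to N8. N8 carries the second methyl group and the formal positive charge. N5 is drawn single-bonded to N8, carries the formal negative charge and holds the aryl ring. Two new bonds form: N4-C6 and N5-C7. No bond breaks as drawn. N4-N8 drops to a single bond and C6-C7 drops to a double bond.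

The one group that is changed is the aryl ring on N5. In the 4-fluorophenyl member it holds one fluorine, opposite the ring carbon bonded to N5; in the pentafluorophenyl member all five remaining ring carbons hold fluorine. Either ring sits directly on N5, an atom that gains a bond in the reaction. Each product is a five-membered ring of N4, N8, N5, C7 and C6, with a double bond between C6 and C7, chlorine on C6 next to N4, hydrogen on C7 next to N5, methyl groups on N4 and N8, and the aryl ring still on N5.

The numbers compared are barriers at B3LYP-D3(BJ)/def2-SVP in the gas phase; gaps of 1.0 kcal/mol or less are left uncalled; for either member a barrier is the height above the separated molecules; each structure is optimised at B3LYP-D3(BJ)/def2-SVP, and the harmonic frequencies are computed on it at the same level; to get the zero-point-corrected energy, the harmonic vibrations' zero-point energy is added to the electronic energy.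

The 4-fluorophenyl member's barrier stands at 11.8 kcal/mol and the pentafluorophenyl member's at 9.4 kcal/mol in electronic energy; between the two lies a gap of 2.4 kcal/mol, the pentafluorophenyl member being the lower.

The 4-fluorophenyl member comes to a barrier of 12.4 kcal/mol in the zero-point-corrected energy, the pentafluorophenyl member to one of 10.2 kcal/mol, a gap of 2.2 kcal/mol with the pentafluorophenyl member as the lower.

Between electronic energy and the zero-point-corrected energy the two barriers move by +0.6 kcal/mol (the 4-fluorophenyl member) and +0.8 kcal/mol (the pentafluorophenyl member); the pentafluorophenyl member's barrier less the 4-fluorophenyl member's makes a gap of -2.4 kcal/mol before the change and of -2.2 kcal/mol after, a move of 0.2 kcal/mol.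

Among 532 counted pairs that 359 reactions of the class form, barriers move by 0.9 kcal/mol in the median, gaps by 0.2 kcal/mol, each taken without its sign; in eight of ten pairs the gap moves by 0.3 kcal/mol at most; counted over the 355 pairs whose gap is called in electronic energy: the same order in the zero-point-corrected energy in 342, the other order in none, too close to call in 13; the count holds this pair too.

As for a further pair of this class, carry the gap over from electronic energy to the zero-point-corrected energy unchanged and allow 0.3 kcal/mol, which covers eight cases of ten; the barriers themselves move at least twice as far: 0.9 kcal/mol in the median against 0.2 kcal/mol; how true the harmonic treatment is lies outside these numbers.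

This pair's own move of the gap, 0.2 kcal/mol, lies within the 0.3 kcal/mol of eight in ten; and the order stands: the lower barrier is the pentafluorophenyl member's in electronic energy and in the zero-point-corrected energy.

How often such an estimate holds was counted on some computed cases of the class; for further cases it may hold less often.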